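`C/[CH:5]=[CH:6]/[CH:8]=[CH:1]/Cl.N#C[C:4]#[CH:2]>>C[C@@H:5]1[CH:6]=[CH:8][C@H:1](Cl)[C:4](C#N)=[CH:2]1`

`CO/[CH:1]=[CH:8]/[CH:6]=[CH:5]/C.N#C[C:4]#[CH:2]>>CO[C@@H:1]1[CH:8]=[CH:6][C@H:5](C)[CH:2]=[C:4]1C#N`

The pair shown is made of two reactions of a single class: from left to right as drawn, a Diels-Alder reaction with an alkyne as the dienophile each time.

The one change between the two structures: C1 carries a chlorine atom in the chloro member and a methoxy group in the methoxy member. On the left-hand side of each member stand two molecules: an open-chain diene running C5, C6, C8, C1, with a methyl group on C5 and the changed group on C1, and the alkyne C2-C4, whose C4 end bears a cyano group. The right-hand side of each member is one molecule, a six-membered ring of C1, C8, C6, C5, C2 and C4. Two bonds are new there: C5-C2 forms and C1-C4 forms. C5-C6 drops to a single bond, C8-C1 drops to a single bond, and C6-C8 rises to a double bond. The triple bond C2-C4 is a double bond on the right-hand side. The changed group sits directly on C1 on both sides, so it stands on an atom whose bonds change: on the left-hand side C1 is a doubly bonded end of the diene, and on the right-hand side it is a ring carbon bonded to C4 and C8.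

Either member's reaction energy is a difference between the separate, relaxed molecules of the two sides: right-hand side less left-hand side; at neither level is a structure relaxed again: reactants and products stand as optimised at B3LYP-D3(BJ)/def2-SVP; the reaction energies compared are electronic ones, for the gas phase; lower means further towards the negative; at 1.0 kcal/mol or less apart, two reaction energies are too close to call.

The reaction energies at B3LYP-D3(BJ)/def2-SVP are -64.3 kcal/mol (the chloro member) and -59.2 kcal/mol (the methoxy member): a difference of 5.1 kcal/mol, and the chloro member lies lower.

The chloro member's reaction energy at ωB97M-V/def2-TZVP amounts to -64.7 kcal/mol, the methoxy member's to -61.5 kcal/mol: the chloro member is lower in reaction energy by 3.2 kcal/mol.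

The methoxy member's reaction energy less the chloro member's equals the energy of an exchange on paper, in which the methoxy member's reaction runs forwards and the chloro member's backwards.

Between B3LYP-D3(BJ)/def2-SVP and ωB97M-V/def2-TZVP the shifts in reaction energy are -0.4 kcal/mol for the chloro member, -2.3 kcal/mol for the methoxy member; the difference reads +5.1 kcal/mol at B3LYP-D3(BJ)/def2-SVP and +3.2 kcal/mol at ωB97M-V/def2-TZVP and so changes by 1.9 kcal/mol.

For 67 pairs from 89 reactions of the class, 0.4 kcal/mol is the median size of a difference's change, 3.2 kcal/mol that of a reaction energy's shift; in eight pairs out of ten the change is 1.5 kcal/mol or less; 53 pairs can be ranked at B3LYP-D3(BJ)/def2-SVP, and at ωB97M-V/def2-TZVP the ranking is unchanged in 45, reversed in none and lost, as too close, in 8; this pair was itself counted.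

For a pair of the class that was not counted, estimate the difference at ωB97M-V/def2-TZVP by the one at B3LYP-D3(BJ)/def2-SVP; eight times out of ten the two lie within 1.5 kcal/mol; of the 53 ranked pairs the ranking survives in 45; the 0.4 kcal/mol of a difference compares with 3.2 kcal/mol for a reaction energy on its own: at least double; agreement between the two settings is counted; the accuracy of either level is a separate matter.

Carried over unchanged, this pair's difference would be off by 1.9 kcal/mol, outside the 1.5 kcal/mol allowed; the chloro member stays the lower member, at B3LYP-D3(BJ)/def2-SVP and at ωB97M-V/def2-TZVP.

How often such an estimate holds was counted on some computed cases of the class; for further cases it may hold less often.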